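In `COC(=O)[C@H]1[C@@H](S(C)(=O)=O)[C@@H:9]2[N:3]=[N:4][C@H:5]1[CH:2]=[N:7]2>>COC(=O)[C@H]1[C@@H](S(C)(=O)=O)[CH:9]=[N:7][CH:2]=[CH:5]1.[N:4]#[N:3]` the bonds that have to be broken are C5-N4 and N3-C9. As drawn, from left to right, this step is a retro-Diels-Alder loss of dinitrogen from the bicyclic adduct of an azine and an alkene. The reactant `COC(=O)[C@H]1[C@@H](S(C)(=O)=O)[C@@H:9]2[N:3]=[N:4][C@H:5]1[CH:2]=[N:7]2` has C5 and C9 as its two bridgeheads, and three bridges of two atoms each run between them. One bridge is the pair N3 and N4, joined by a nitrogen-nitrogen double bond, with N4 on C5 and N3 on C9. The second is the pair C2 and N7, joined by a carbon-nitrogen double bond, with C2 on C5 and N7 on C9. The third is a pair of saturated carbons, each carrying one hydrogen and one substituent. Any two of the bridges make up a six-membered ring with the bridgeheads, so the reactant holds three such rings.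

The substituents stand next to the breaking bonds, one atom away from them. The carbon bonded to C5 bears the methoxycarbonyl group, and the carbon bonded to C9 bears the methylsulfonyl group. C5 and C9 each carry one hydrogen and no substituent of their own. Their neighbours differ as drawn: C5 has N4, C2 and the ester-bearing carbon, while C9 has N3, N7 and the sulfonyl-bearing carbon.

Both bonds named at the start are lost, and no bond forms between atoms that begin unbonded. The whole nitrogen bridge departs as `[N:4]#[N:3]`, and N4-N3 rises to a triple bond. The remaining atoms are the six-membered ring of `COC(=O)[C@H]1[C@@H](S(C)(=O)=O)[CH:9]=[N:7][CH:2]=[CH:5]1`, which runs through C5, C2, N7, C9 and the two substituted carbons. In this ring C5-C2 rises to a double bond, C9-N7 rises to a double bond, and N7-C2 drops to a single bond. The four atoms C5, C2, N7 and C9 thus form a chain of double, single and double bonds, closed into the ring by the two saturated carbons. These two carbons keep their hydrogens and their groups, so the ester stands next to C5 in the product and the sulfonyl group next to C9.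

Counted from the minimum at the reactant end of the path, the energies are electronic, at B3LYP-D3(BJ)/def2-SVP in the gas phase; how far a bond has come is measured by the share made of its change in Wiberg bond order from end to end of the path. 8.7 kcal/mol is the barrier, -34.4 kcal/mol the reaction energy. At the saddle point C5-N4 measures 1.86 Å (bond order 0.55) and N3-C9 measures 1.82 Å (bond order 0.56). On the mean the two breaking bonds have come 40% of their way at the saddle point; the 376 steps of its class computed alike show a median of 39%, eight of ten between 36% and 42%: this step lies inside that span. Of these steps the half with a reaction energy of -35.3 kcal/mol or under has its saddle points at a median of 38%, the other half at 39%: within a point of each other: in this class the two halves do not part; this step is of the less downhill half. Its class beside two others computed alike, in the order of their median reaction energies; each gives that median and the median of how far the bonds have come at the saddle points: this step's own class, 376 steps: -35.3 kcal/mol, 39%; 71 steps of the kind a 1,3-dipolar cycloaddition of a diazo compound to a carbonyl group: -10.6 kcal/mol, 42%; 354 steps of the kind a four-electron ring opening of a 1-azetine: -6.3 kcal/mol, 47%. Within 3 points of the median of this step's class: there lie eight of ten or more of its steps, and so much a next step of the class has to allow for.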